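Step to study: `C[C:4](C[NH:7][NH2:5])=[O:3]>>[H]/[N:5]=[N:7]/C[CH:4](C)[OH:3]`.

On seeing the structures, the forecaster pictured the hydrazine unit reducing its own ketone, with both hydrogens leaving at once. The forecaster reasoned that H5 would go to O3 as a proton and H7 would go to C4 as a hydride-like hydrogen.

Reading the drawing: C4 carries O3, a methyl group and the methylene that leads to N7. N7 bears H7 and N5, and N5 bears H5 and one further hydrogen. C4-H7 and O3-H5 form, N7-H7 and N5-H5 break, N7-N5 rises to a double bond and C4-O3 drops to a single bond. The reacting atoms C4, O3, H5, N5, N7 and H7 form a ring of six atoms at the transition state.

The forecaster argued that the methylene tether between N7 and C4 would make the arrangement bicyclic, and that this should raise the barrier. Both nitrogen-hydrogen bonds were thought to be strong, and hydride-type transfer to a carbonyl carbon was thought to be intrinsically slow. The methyl group on C4 should add a little resistance and make that carbon less electrophilic. From all this the forecaster inferred a figure for the barrier.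

On the energy balance, the forecaster reasoned that the new nitrogen-nitrogen double bond and the new oxygen-hydrogen and carbon-hydrogen bonds would roughly pay for the carbonyl double bond and the two nitrogen-hydrogen bonds. The step should then be close to thermoneutral, and the transition state should sit near the middle of the path.

The forecaster expected oxygen to be the better acceptor and the proton to move easily, so the proton transfer should be further along than the hydride-type transfer. H7 would have to reach a more distant and less willing carbon. N7-H7 should therefore be the longer of the two breaking bonds at the saddle point, and the forecaster guessed a figure for each.

Now to the calculation. What follows is electronic energy at B3LYP-D3(BJ)/def2-SVP in the gas phase wherever nothing else is named, with each barrier counted from the minimum at the reactant end of the path.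

The optimised structure at the top of the path carries a single imaginary frequency of 1203i cm-1, and the path runs in one stage. The climb comes out as a 59.7 kcal/mol barrier in electronic energy above the minimum at the reactant end of the path at B3LYP-D3(BJ)/def2-SVP in the gas phase. The blind forecast of 42.0 kcal/mol for the barrier in electronic energy above the minimum at the reactant end of the path at B3LYP-D3(BJ)/def2-SVP in the gas phase was 17.7 kcal/mol too low. For the whole step the calculation has a reaction energy in electronic energy between the minima at the two ends of the path at B3LYP-D3(BJ)/def2-SVP in the gas phase that comes to 9.5 kcal/mol. At this level the step is more uphill than the forecaster's guess of close to thermoneutral.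

The two breaking bonds come next. On the N7 side the optimised structures have N7-H7 at 1.02 Å at the reactant end of the path and N7-H7 at 1.56 Å at the transition state. The forecast of 1.40 Å for N7-H7 was 0.16 Å too short. On the N5 side the pair is N5-H5 at 1.02 Å at the reactant end of the path and N5-H5 at 1.09 Å at the transition state. The forecast of 1.20 Å for N5-H5 was 0.11 Å too long.

Then the two forming bonds. At the carbon end the calculation has C4-H7 at 1.33 Å, then C4-H7 at 1.11 Å at the product end of the path. At the oxygen end it has O3-H5 at 1.56 Å at the transition state, then O3-H5 at 0.97 Å at the product end of the path.

From here on I need electron counts as well as distances: bond orders are Wiberg bond orders in the IAO basis and charges are IAO charges. The hydrogens sit with N7-H7 with a bond order of 0.33 at the transition state and C4-H7 with a bond order of 0.52 for H7, and with N5-H5 with a bond order of 0.71 and O3-H5 with a bond order of 0.19 for H5. The heavy-atom frame shows N7-N5 with a bond order of 1.42 and C4-O3 with a bond order of 1.34.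

The hydrogen moving to C4 shows H7 with a charge of 0.22 e at the reactant end of the path and H7 with a charge of 0.08 e at the transition state. The hydrogen moving to O3 shows H5 with a charge of 0.23 e at the reactant end of the path and H5 with a charge of 0.26 e at the transition state. The carbonyl carbon shows C4 with a charge of 0.37 e at the reactant end of the path and C4 with a charge of 0.21 e at the transition state. The carbonyl oxygen shows O3 with a charge of -0.42 e at the reactant end of the path and O3 with a charge of -0.54 e at the transition state.

How far has each bond come? N7-H7 has made 64% of its change in bond order, and C4-H7 has made 57% of its change in bond order. N5-H5 has made 24% of its change in bond order, and O3-H5 has made 23% of its change in bond order. The guess that the proton transfer would be further along than the hydride-type transfer does not hold. As for the sequence, along the path N7-H7 and C4-H7 change together. Along the path N5-H5 lags behind N7-H7. Turning to the motion across the barrier, of the stretching of the four forming and breaking bonds in the imaginary mode, N7-H7 makes up 52%, and of the stretching of the four forming and breaking bonds in the imaginary mode, C4-H7 makes up 39%. On average the four forming and breaking bonds stand at 42% of their change in bond order at the transition state. The blind forecast that the transition state would be central holds: the transition state is central. With the geometries unchanged, a better level, ωB97M-V/def2-TZVP, gives this step a barrier of 66.7 kcal/mol.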